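How high is the barrier when the radical carbon of this benzene ring bonds to the allyl group held on the adjacent ring carbon through an oxygen? The step as drawn is `C1C(CCCC1)NC(=O)CN(C(c1[c:3]c(c(c(c1)O)O)OC[CH:8]=[CH2:4])=O)c1ccccc1>>c1(C(N(CC(=O)NC2CCCCC2)c2ccccc2)=O)[c:3]2c(c(O)c(O)c1)OC[C@H:8]2[CH2:4]`. The change drawn is a closure of a five-membered ring by an aryl radical on an allyl group. In the reactant, C3 carries the unpaired electron and bears no substituent. One ring neighbour of C3 holds the allyl ether oxygen, and the other holds the amide carbonyl group. The amide nitrogen bears a phenyl group and a methylene group linked to a second amide, whose nitrogen carries a cyclohexyl group. Two hydroxy groups sit on the remaining part of the ring. In the allyl group, a methylene group joins the oxygen to C8, and C8 is doubly bonded to the terminal carbon C4. Bonding C3 to the inner allyl carbon C8 requires two changes: C8-C3 forms, and C4-C8 falls to a single bond. The unpaired electron of the drawn product sits on C4, a methylene end. How close do C3 and C8 stand at the saddle point, and what has become of C4-C8 there? The transition state shows a C8-C3 distance of 2.33 Å in the transition state and C4-C8 measuring 1.34 Å at the transition state. The allyl double bond has C4-C8 of length 1.33 Å at the path's start. Ring closure yields C8-C3 measuring 1.52 Å in the path's last minimum, alongside C4-C8 measuring 1.48 Å at the product end of the path. Now the energies: gas-phase electronic energy is meant, measured from the minimum at the start of the path. The origin of both energies and geometries is OrbMol v2 (a neural network potential). How high is the climb to the transition state? The calculation puts this step at a barrier of 4.1 kcal/mol. Where does the step finish? Ring closure comes with a -33.1 kcal/mol reaction energy, between the path's two minima. A single initial conformer stands behind the barrier. The potential aims to copy ωB97M-V/def2-TZVPD.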